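Which bonds have to be made and broken in `N[C@H:1]1[CH:2]=[CH:3][CH2:4]1>>N/[CH:1]=[CH:2]/[CH:3]=[CH2:4]`, and how high is the barrier of this step?

The step drawn here, read from left to right, is an electrocyclic ring opening of a cyclobutene.

Exactly one bond is broken: C1-C4 breaks. No pair of atoms that stands apart in the reactant becomes bonded in the product, so no new connection between atoms forms anywhere. The other changes lie in bonds that survive. C1-C2 rises to a double bond, C3-C4 rises to a double bond, and C2-C3 drops to a single bond. These three bonds run along the chain of carbons that remains once the ring is open.

Now the reactant, read off its drawing. It is a ring of four carbon atoms, joined in the sequence C1, C2, C3, C4 and closed by the bond between C4 and C1. Its double bond lies between C2 and C3. C1 and C4 are the two saturated ring atoms, and they flank that double bond: C1 is bonded to C2, and C4 to C3. C2 and C3 each carry one hydrogen. C4 is a methylene group with two hydrogens. C1 carries one hydrogen and an amino group; it is a stereocentre, drawn with one defined configuration. The amino group is the sole substituent on the ring, and it stands on one end of the bond that breaks. The bond from nitrogen to C1 stays in place, and no hydrogen moves from one atom to another.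

The product has no ring. Its new double bonds are C1-C2 and C3-C4, C4 is now a methylene end of the chain, and C1 bears the amino group and one hydrogen. As drawn, the amino group and C3 stand trans across the new double bond at C1, which is no longer a stereocentre.

Both barriers count from the reactant at its lowest located minimum, at B3LYP-D3(BJ)/def2-SVP in the gas phase, with geometries and harmonic frequencies of that level; in this class one molecule passes through the saddle point. Vibrations keep half a quantum each even at absolute zero: the zero-point energy; its change on the way to the saddle point goes into the barrier. This reaction's barrier: 20.9 kcal/mol in electronic energy, 19.2 kcal/mol with zero-point energy; the correction is -1.7 kcal/mol. In the 208 reactions counted for this class the median correction is -1.8 kcal/mol, four in five from -2.1 kcal/mol to -1.6 kcal/mol. A margin of 0.3 kcal/mol around the electronic barrier less 1.8 kcal/mol took in at least four in five of these reactions: keep it for a further reaction. What the median correction gives here, 19.1 kcal/mol, misses the computed 19.2 kcal/mol by 0.1 kcal/mol: inside the margin.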